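`C1CC12[CH:4]=[CH:1][CH:6]=[CH:8]2.C/[CH:9]=[CH:3]/C#N>>C[C@H:9]1[C@H:4]2C3(CC3)[C@H:8]([CH:6]=[CH:1]2)[C@@H:3]1C#N`

`C1CC12[CH:4]=[CH:1][CH:6]=[CH:8]2.CS(=O)(=O)/[CH:3]=[CH:9]/C>>CS(=O)(=O)[C@H:3]1[C@@H:8]2C3(CC3)[C@@H:4]([CH:1]=[CH:6]2)[C@@H:9]1C`

Taken from left to right as drawn, the one reaction is a Diels-Alder reaction and so is the other.

Where the cyano member carries a cyano group on C3, the methylsulfonyl member carries a methylsulfonyl group on C3, and that is the single change between the two drawings. On the left-hand side of each reaction stand two molecules. One is the same in both members: a five-membered ring with the double bonds C4-C1 and C6-C8, and a cyclopropane spiro-joined at the ring carbon between C4 and C8. The other is an alkene with the double bond C9-C3, a methyl group on C9 and the changed group on C3. On the right-hand side of each reaction stands one bridged molecule. It has two bonds that the left-hand side lacks, C4-C9 and C8-C3, and these close a new six-membered ring of C4, C1, C6, C8, C3 and C9. C4-C1, C6-C8 and C9-C3 each drops to a single bond, and C1-C6 rises to a double bond. The spiro carbon now forms the bridge between C4 and C8. The changed group sits on C3 on both sides of each reaction, directly on an atom whose bonds change.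

A reaction energy is, for both members, the difference between the separate, relaxed molecules of the two sides, left-hand side subtracted from right-hand side; the structures of reactants and products were optimised once, at B3LYP-D3(BJ)/def2-SVP, and both levels use them; neither the kind of energy nor the medium changes: each number is an electronic reaction energy in the gas phase; lower means further towards the negative; at 1.0 kcal/mol or less apart, two reaction energies are too close to call. Taken at M06-2X/def2-TZVP, the reaction energy is -21.6 kcal/mol in the cyano member's case and -23.2 kcal/mol in the methylsulfonyl member's: a difference of 1.6 kcal/mol, and the methylsulfonyl member lies lower. The cyano member's reaction energy at ωB97M-V/def2-TZVP amounts to -25.8 kcal/mol, the methylsulfonyl member's to -27.5 kcal/mol; the difference comes to 1.7 kcal/mol, and the lower value belongs to the methylsulfonyl member. The methylsulfonyl member's reaction energy less the cyano member's equals the energy of an exchange on paper, in which the methylsulfonyl member's reaction runs forwards and the cyano member's backwards. Between M06-2X/def2-TZVP and ωB97M-V/def2-TZVP the shifts in reaction energy are -4.2 kcal/mol for the cyano member, -4.3 kcal/mol for the methylsulfonyl member; with its sign, the difference is -1.6 kcal/mol before and -1.7 kcal/mol after the change, 0.1 kcal/mol apart. In this class, where 3,579 pairs of 3,823 reactions are counted, by size, reaction energies shift by 2.6 kcal/mol in the median and differences change by 0.2 kcal/mol; eight in ten differences change by no more than 0.4 kcal/mol; ranking is possible at M06-2X/def2-TZVP for 2,149 pairs: at ωB97M-V/def2-TZVP the ranking comes out the same in 2,058, opposite in none, too close to call in 91; that count includes this pair. If a further pair from the class is to be judged, the difference at M06-2X/def2-TZVP is kept as the estimate at ωB97M-V/def2-TZVP, with 0.4 kcal/mol either way covering eight cases out of ten; the ranking is kept in 2,058 of 2,149 ranked pairs; the 0.2 kcal/mol of a difference compares with 2.6 kcal/mol for a reaction energy on its own: at least double; the counts compare one setting with the other and give no verdict on either level. The rule, applied to this pair, misses by 0.1 kcal/mol, within the 0.4 kcal/mol allowed; the methylsulfonyl member stays the lower member, at M06-2X/def2-TZVP and at ωB97M-V/def2-TZVP.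

How often such an estimate holds was counted on some computed cases of the class; for further cases it may hold less often.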